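The groups at the reacting atoms can be read straight off the reaction as drawn: `C/[C:3](=[CH:1]/[C:8](C(F)(F)F)=[O:7])[O:4][C:2](=O)c1ccc(Br)cc1>>C[C:3](/[CH:1]=[C:8](/C(F)(F)F)[O:7][C:2](=O)c1ccc(Br)cc1)=[O:4]`.

On the left, C3 bears a methyl group and O4, and it is double-bonded to C1. C1 bears one hydrogen and links C3 to C8. C8 bears a trifluoromethyl group and is double-bonded to O7. O4 carries the acyl group, whose carbon C2 bears a carbonyl oxygen of its own and a phenyl ring with a bromine atom para to C2.

The step drawn here, read from left to right, is a 1,5-shift of an acyl group between the two oxygens of an enol ester of a 1,3-dicarbonyl compound.

What links the two oxygens in the reactant? A chain runs O4, C3, C1, C8, O7. O4 stands at one end and O7 at the other, and on the left C2 is attached at O4 alone.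

Which bonds form and which break? O7-C2 forms and O4-C2 breaks. Both of these bonds are at C2, the carbon that changes its partner.

What becomes of the chain between the two oxygens? C8-C1 rises to a double bond, and C3-O4 rises to a double bond. O7-C8 drops to a single bond, and C1-C3 drops to a single bond.

What stands on the right? C3 still bears its methyl group, and it is now a carbonyl carbon with O4 as its oxygen. C1 still bears its hydrogen. C8 still bears the trifluoromethyl group, and it now carries O7, which holds the acyl group with its bromophenyl ring.

How do the two sides differ in their surroundings? On the left, the carbonyl group of the chain, C8 with O7, stands beside the trifluoromethyl group. On the right, the carbonyl group of the chain, C3 with O4, stands beside the methyl group. Both sides hold the same atoms, and each has one ester group and one further carbonyl group. The bonds to the methyl group, to the trifluoromethyl group and to the bromophenyl ring stay as drawn on both sides.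

How far a bond has come means the share that it has made of its change in Wiberg bond order between the path's two ends; energies are electronic, at B3LYP-D3(BJ)/def2-SVP, in the gas phase, counted from the minimum at the reactant end of the path. This step's barrier is 16.0 kcal/mol and its reaction energy +0.3 kcal/mol. The saddle point in numbers: O7-C2 1.79 Å (bond order 0.43) and O4-C2 1.79 Å (bond order 0.44).

On the mean the two forming and breaking bonds have come 50% of their way at the saddle point; the 73 steps of its class computed alike show a median of 50%, eight of ten between 49% and 51%: this step lies at that median. Cut in two at their median reaction energy, +0.3 kcal/mol, these steps stand so: the half with the lower reaction energies has its saddle points at a median of 50%, the other half at 51%: within a point of each other: in this class the two halves do not part; this step is of the half with the lower reaction energies. Taken class by class, 87 classes computed alike: the classes' saddle points lie at a median of 27% in the third with the most downhill median reaction energies (-107.9 kcal/mol to -31.5 kcal/mol), 39% in the middle third, 51% in the third at the uphill end (-9.5 kcal/mol to +39.7 kcal/mol); this step's class, at +0.3 kcal/mol, belongs to the last third; for related steps textbooks know this direction, the more downhill the earlier the saddle point, as the Hammond postulate. On a next step of this step's class allow for one point to either side of the class's median: eight of ten or more of its steps lie within that.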